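Start with what sits on the reacting atoms, before anything happens. Look at the first molecule, `CN(C)C(=O)[C:2]([CH:1]=[CH2:6])=[CH2:3]`: C2 carries the dimethylamide group, and you find methylene ends at C3 and C6. Now the second molecule, `FC[CH:7]=[O:5]`: C7 carries the fluoromethyl group and is doubly bonded to O5. The whole step as drawn is `CN(C)C(=O)[C:2]([CH:1]=[CH2:6])=[CH2:3].FC[CH:7]=[O:5]>>CN(C)C(=O)[C:2]1=[CH:1][CH2:6][C@H:7](CF)[O:5][CH2:3]1`.

As drawn, from left to right, this step is a hetero-Diels-Alder reaction of a diene with a heterodienophile.

Which bonds change? C6-C7 and C3-O5 are the new bonds. C1-C2 rises to a double bond, while C6-C1, C2-C3 and C7-O5 each drop to a single bond. The product `CN(C)C(=O)C1=CC[C@H](CF)OC1` has a ring of six atoms.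

Where was the geometry found? At B3LYP-D3(BJ)/def2-SVP, for the saddle point and for the minima on both sides. At the saddle point the reacting atoms form a ring of six atoms, and the shape is endo. Every other level is a single point on those structures. So what is open? How high is the barrier at each level, and what does each level give for the reaction energy?

Unless something else is named, an energy here is an electronic energy at B3LYP-D3(BJ)/def2-SVP in the gas phase and a barrier is counted from the separated molecules. For this saddle point the calculation gives an 11.9 kcal/mol barrier in electronic energy above the separated molecules at B3LYP-D3(BJ)/def2-SVP in the gas phase. Now keep the structures and change the level, and you get a 19.3 kcal/mol barrier in electronic energy above the separated molecules at B3LYP/def2-SVP//B3LYP-D3(BJ)/def2-SVP in the gas phase. The next single point yields a 10.0 kcal/mol barrier in electronic energy above the separated molecules at PBE0-D3(BJ)/def2-SVP//B3LYP-D3(BJ)/def2-SVP in the gas phase. Three single points remain, one basis set after another. The first returns a 15.7 kcal/mol barrier in electronic energy above the separated molecules at ωB97X-D/def2-SVP//B3LYP-D3(BJ)/def2-SVP in the gas phase. The second returns a 20.8 kcal/mol barrier in electronic energy above the separated molecules at ωB97X-D/def2-TZVP//B3LYP-D3(BJ)/def2-SVP in the gas phase. The third returns a 19.3 kcal/mol barrier in electronic energy above the separated molecules at ωB97X-D/6-311+G(d,p)//B3LYP-D3(BJ)/def2-SVP in the gas phase.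

Do the two ends of the step get a number as well? They do, and you begin with a reaction energy that comes to -32.9 kcal/mol in electronic energy between the separate, relaxed molecules of the two sides at B3LYP-D3(BJ)/def2-SVP in the gas phase. In the same order of levels, next comes a reaction energy that comes to -28.4 kcal/mol in electronic energy between the separate, relaxed molecules of the two sides at B3LYP/def2-SVP//B3LYP-D3(BJ)/def2-SVP in the gas phase. Then you have a reaction energy that comes to -41.6 kcal/mol in electronic energy between the separate, relaxed molecules of the two sides at PBE0-D3(BJ)/def2-SVP//B3LYP-D3(BJ)/def2-SVP in the gas phase. The calculation continues with a reaction energy that comes to -38.0 kcal/mol in electronic energy between the separate, relaxed molecules of the two sides at ωB97X-D/def2-SVP//B3LYP-D3(BJ)/def2-SVP in the gas phase. Then stands a reaction energy that comes to -30.5 kcal/mol in electronic energy between the separate, relaxed molecules of the two sides at ωB97X-D/def2-TZVP//B3LYP-D3(BJ)/def2-SVP in the gas phase. The list closes with a reaction energy that comes to -31.3 kcal/mol in electronic energy between the separate, relaxed molecules of the two sides at ωB97X-D/6-311+G(d,p)//B3LYP-D3(BJ)/def2-SVP in the gas phase.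

How far does each barrier stand from the one at the geometry's own level? Go through the levels once again. From B3LYP-D3(BJ)/def2-SVP to B3LYP/def2-SVP//B3LYP-D3(BJ)/def2-SVP the barrier, counted from the separated molecules, rises by 7.4 kcal/mol; both barriers are in electronic energy in the gas phase. Next, from B3LYP-D3(BJ)/def2-SVP to PBE0-D3(BJ)/def2-SVP//B3LYP-D3(BJ)/def2-SVP the barrier, counted from the separated molecules, falls by 1.9 kcal/mol; both barriers are in electronic energy in the gas phase. Then take the three basis sets in turn. For the first, from B3LYP-D3(BJ)/def2-SVP to ωB97X-D/def2-SVP//B3LYP-D3(BJ)/def2-SVP the barrier, counted from the separated molecules, rises by 3.8 kcal/mol; both barriers are in electronic energy in the gas phase. For the second, from B3LYP-D3(BJ)/def2-SVP to ωB97X-D/def2-TZVP//B3LYP-D3(BJ)/def2-SVP the barrier, counted from the separated molecules, rises by 8.9 kcal/mol; both barriers are in electronic energy in the gas phase. For the third, from B3LYP-D3(BJ)/def2-SVP to ωB97X-D/6-311+G(d,p)//B3LYP-D3(BJ)/def2-SVP the barrier, counted from the separated molecules, rises by 7.4 kcal/mol; both barriers are in electronic energy in the gas phase.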